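`C[C:7](C)([CH3:3])[CH2:4][CH:2]=[O:1]`

The bonds to be made and broken lie between O1 and H3, between C3 and H3, and between C7 and C4 in the reaction `C[C:7](C)([CH3:3])[CH2:4][CH:2]=[O:1]>>C[C:7](C)=[CH2:3].[OH:1][CH:2]=[CH2:4]`. The class of this step gathers steps that start from one molecule, drawn from two public data sets and recomputed alike, in each of which, as here, a hydrogen-oxygen bond forms, a carbon-carbon bond breaks, a carbon-hydrogen bond breaks, two carbon-carbon single bonds become double bonds and a carbon-oxygen double bond becomes a single bond. In the steps of one class the same bonds change and the same ones share an atom; the members have at most 10 non-hydrogen atoms. The reactant is an aldehyde with a tert-butyl group on the carbon next to the carbonyl carbon. The carbonyl carbon C2 bears one hydrogen, a double bond to O1 and a single bond to the methylene carbon C4. C4 is joined to the quaternary carbon C7, which carries two methyl groups and a third methyl carbon, C3, the one that bears H3. At the saddle point the reacting atoms O1, C2, C4, C7, C3 and H3 form a ring of six atoms. The step starts from one molecule and ends in two. C7-C4 breaks, and this separates the fragment around C7 from the fragment around C2. C3-H3 breaks and O1-H3 forms, so H3 ends on the oxygen. One product is isobutene, in which C7-C3 rises to a double bond and C7 bears the two methyl groups. The other is vinyl alcohol, in which C4-C2 rises to a double bond, C2-O1 drops to a single bond and O1 bears the former H3. Barriers from the minimum at the reactant end of the path, in electronic energy, in the gas phase, on geometries optimised at B3LYP-D3(BJ)/def2-SVP. At B3LYP-D3(BJ)/def2-SVP this step's barrier is 53.1 kcal/mol, at ωB97M-V/def2-TZVP 59.6 kcal/mol: a move by +6.5 kcal/mol. The 32 steps of its class computed alike show +6.4 kcal/mol in the median for that change, eight of ten between +4.3 kcal/mol and +8.1 kcal/mol: this step lies inside that span. What carries over to a next step computed alike is the barrier at B3LYP-D3(BJ)/def2-SVP plus the class's median, with an allowance of 2.1 kcal/mol, as an estimate of the barrier at ωB97M-V/def2-TZVP: of the steps counted, eight of ten or more bear that out. Taken as it is, this step's barrier at B3LYP-D3(BJ)/def2-SVP misses the one at ωB97M-V/def2-TZVP by 6.5 kcal/mol; with the median added it reads 59.5 kcal/mol and misses by 0.1 kcal/mol: within the allowance. This step belongs to the 32 steps counted.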